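Start with what you can read off the drawing. In the sulfine `C[C:2](C)=[S+:6][O-:9]`, C2 carries two methyl groups and is bonded to S6, which carries O9. In the alkyne `C[C:4]#[C:3]c1ccc(F)cc1`, C3 bears the fluorophenyl group and C4 bears a methyl group. Written out with its labels, the step is `C[C:2](C)=[S+:6][O-:9].C[C:4]#[C:3]c1ccc(F)cc1>>C[C:2]1(C)[S:6][O:9][C:4](C)=[C:3]1c1ccc(F)cc1`. The step drawn here, read from left to right, is a 1,3-dipolar cycloaddition of a sulfine (a thiocarbonyl oxide) to an alkyne.

Which bonds must change? Two new bonds form, C2-C3 and O9-C4. The product `C[C:4]1=[C:3](c2ccc(F)cc2)[C:2](C)(C)[S:6][O:9]1` holds a five-membered ring made of C2, C3, C4, O9 and S6. C2-S6 drops to a single bond, and C3-C4 is drawn triple on the left and double on the right.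

Now, what should all this cost you? The forecaster reasoned that an alkyne should be a reluctant partner because bending it toward the transition state would be costly. The two methyl groups on C2 should make its approach to C3 cost some energy. The fluorophenyl group on C3 should help by conjugating with the developing double bond. And the energy of the whole step? The forecaster expected a clear release of energy since two new sigma bonds would replace pi bonds. It reasoned that the weak sulfur-oxygen bond in the ring and the lost conjugation of the sulfine should keep that release from being extreme.

Time for numbers, and first for the convention behind them: unless something else is named, an energy here is an electronic energy at ωB97M-V/def2-TZVP on geometries from B3LYP-D3(BJ)/def2-SVP in the gas phase, and a barrier is counted from the separated molecules. How high is the climb? The calculation gives a barrier in electronic energy above the separated molecules at ωB97M-V/def2-TZVP//B3LYP-D3(BJ)/def2-SVP in the gas phase that comes to 23.3 kcal/mol. The blind forecast of 21.0 kcal/mol for the barrier in electronic energy above the separated molecules at ωB97M-V/def2-TZVP//B3LYP-D3(BJ)/def2-SVP in the gas phase came out 2.3 kcal/mol too low.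

What happens if you keep the geometries and change the level? The barrier in electronic energy above the separated molecules in the gas phase, always with the saddle point and the minima on both sides as optimised at B3LYP-D3(BJ)/def2-SVP, comes to 13.1 kcal/mol at B3LYP-D3(BJ)/def2-SVP, 12.8 kcal/mol at B3LYP-D3(BJ)/6-31G(d), 26.6 kcal/mol at ωB97X-D/def2-TZVP and 23.3 kcal/mol at ωB97M-V/def2-TZVP. Take the shifts one at a time. Set against B3LYP-D3(BJ)/def2-SVP, B3LYP-D3(BJ)/6-31G(d)//B3LYP-D3(BJ)/def2-SVP moves the barrier, counted from the separated molecules, by 0.3 kcal/mol, which counts as about the same, both in electronic energy in the gas phase. For the remaining functional, set against B3LYP-D3(BJ)/def2-SVP, ωB97X-D/def2-TZVP//B3LYP-D3(BJ)/def2-SVP raises the barrier, counted from the separated molecules, by 13.5 kcal/mol, both in electronic energy in the gas phase.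

Last, the medium. What does a continuum do to the climb? Begin with one solvent and two models. Going from the gas phase to a conductor-like polarizable continuum model of toluene at B3LYP-D3(BJ)/def2-SVP, in electronic energy, raises the barrier, counted from the separated molecules, by 2.2 kcal/mol. Going from the gas phase to the SMD (solvation model based on density) continuum model of toluene at B3LYP-D3(BJ)/def2-SVP, in electronic energy, raises the barrier, counted from the separated molecules, by 3.3 kcal/mol. Now the other solvent, with the same two models. Going from the gas phase to a conductor-like polarizable continuum model of acetonitrile at B3LYP-D3(BJ)/def2-SVP, in electronic energy, raises the barrier, counted from the separated molecules, by 4.2 kcal/mol. Going from the gas phase to the SMD (solvation model based on density) continuum model of acetonitrile at B3LYP-D3(BJ)/def2-SVP, in electronic energy, raises the barrier, counted from the separated molecules, by 4.6 kcal/mol.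

Where does the step lead? The path ends with a -38.8 kcal/mol reaction energy in electronic energy between the minima at the two ends of the path at ωB97M-V/def2-TZVP//B3LYP-D3(BJ)/def2-SVP in the gas phase. The calculation also has a -44.7 kcal/mol reaction energy in electronic energy between the minima at the two ends of the path at B3LYP-D3(BJ)/def2-SVP in the gas phase. The step shows a -46.9 kcal/mol reaction energy in electronic energy between the separate, relaxed molecules of the two sides at ωB97M-V/def2-TZVP//B3LYP-D3(BJ)/def2-SVP in the gas phase. The blind forecast of -33.0 kcal/mol for the reaction energy in electronic energy between the separate, relaxed molecules of the two sides at ωB97M-V/def2-TZVP//B3LYP-D3(BJ)/def2-SVP in the gas phase came out 13.9 kcal/mol too high.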